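`C/[N:7]=[N+:1](\C)[N-:3]C(=O)C(F)F.Br[C:9]#[CH:6]`

Which bonds have to be made and broken, from N7 to C9 and from N3 to C6, can be read off this drawing: `C/[N:7]=[N+:1](\C)[N-:3]C(=O)C(F)F.Br[C:9]#[CH:6]>>C[N:7]1[N:1](C)[N:3](C(=O)C(F)F)[CH:6]=[C:9]1Br`. The step drawn here, read from left to right, is a 1,3-dipolar cycloaddition of an azimine to an alkyne. The azimine on the left is an open chain of three nitrogens. N7 is the end that carries a methyl group, and it is double-bonded to N1. The central N1 carries a second methyl group and the formal plus charge. N3, the other end, carries the formal minus charge and a difluoroacetyl group, attached through its carbonyl carbon. The partner is bromoacetylene, an alkyne with bromine on C9 and hydrogen on C6. The product on the right is a neutral five-membered ring of N7, N1, N3, C6 and C9. N7-C9 forms, which places the methyl-bearing nitrogen on the bromine-bearing carbon. N3-C6 forms, which joins the acylated nitrogen to the hydrogen-bearing carbon. N7-N1 drops to a single bond, and the triple bond C9-C6 drops to a double bond. No drawn link between two atoms is lost outright, and both formal charges are gone. A reaction energy is the difference between the separate, relaxed molecules of the two sides; electronic energies in the gas phase are used throughout; both levels are run on one set of geometries, from B3LYP-D3(BJ)/def2-SVP. This step's reaction energy is -70.1 kcal/mol at B3LYP-D3(BJ)/def2-SVP and -59.7 kcal/mol at B3LYP-D3(BJ)/def2-TZVP: the reaction energy shifts by +10.4 kcal/mol. Over 413 counted steps of this class, the median shift is +9.5 kcal/mol, with eight of ten between +7.8 kcal/mol and +11.4 kcal/mol; among those counted, this step lies inside that span. As to a further step of the class, the estimate of the reaction energy at B3LYP-D3(BJ)/def2-TZVP is the value at B3LYP-D3(BJ)/def2-SVP plus 9.5 kcal/mol, usually to within 1.9 kcal/mol, as far as that span reaches from the median; the margin is on the shift between the two levels alone, not on how accurate either level is. For this step the rule yields -70.1 kcal/mol plus 9.5 kcal/mol, that is -60.6 kcal/mol; at B3LYP-D3(BJ)/def2-TZVP the calculation gives -59.7 kcal/mol, a gap of 0.9 kcal/mol, inside the margin.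

How often such an estimate holds was counted on some computed cases of the class; for further cases it may hold less often.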